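The question is how high the barrier of the step `O=[N+]([O-])/[CH:8]=[CH:6]/[CH:2]=[CH2:5].FC[CH:7]=[O:9]>>O=[N+]([O-])[C@H:8]1[CH:6]=[CH:2][CH2:5][O:9][C@H:7]1CF` stands and what its transition state looks like.

The forecaster could see the structures, the bonds that change, the level, the medium and what was asked; it could see no number of the calculation. The step drawn here, read from left to right, is a hetero-Diels-Alder reaction of a diene with a heterodienophile. Partner A is `[CH2:5]=[CH:2]/[CH:6]=[CH:8]/[N+](=O)[O-]`, which bears C2, C5, C6 and C8, and partner B is `[O:9]=[CH:7]CF`, which bears C7 and O9.

The drawn structures already settle a good deal. Along the chain of partner A the atoms run C8, C6, C2, C5. The nitro group stands on C8, and C5 is the methylene end. In partner B, C7 is the carbonyl carbon, bonded to O9 and to the fluoromethyl group. Two bonds form, C8-C7 and C5-O9, and a ring of six atoms closes through C8, C6, C2, C5, O9 and C7. C6-C2 rises to a double bond, while C8-C6 and C2-C5 each drop to a single bond. C7-O9 drops to a single bond as well. The nitro group and the fluoromethyl group come to stand on neighbouring ring carbons, C8 and C7.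

The forecaster began with the electronic pairing. The forecaster reasoned that the nitro group would drain density from the diene, and it judged that partner A would be a poor donor. The forecaster thought that the fluoromethyl group would make partner B a strong acceptor but no donor. Neither partner should feed the other well, so the barrier should stand above that of a matched pair.

The forecaster then turned to the two forming bonds. The forecaster reasoned that C7 would be the most electrophilic site and would pair with C8. It argued that carbon-carbon bonding should be stronger and better directed than the soft approach of the oxygen, so C8-C7 should be much shorter than C5-O9 at the transition state. The reactants should lose part of their planarity and the new pi bond should be partly built, so the transition state should be central.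

The calculation locates a saddle point with a single imaginary frequency of 516i cm-1. The optimised structure has C8-C7 measuring 2.09 Å at the transition state. The forecast of 2.05 Å for C8-C7 is 0.04 Å shorter than the calculated value and counts as a hit. The carbon-oxygen contact comes out with C5-O9 measuring 1.98 Å. The forecast of 2.50 Å for C5-O9 is 0.52 Å longer than the calculated value. The ring closes with C8-C7 measuring 1.55 Å at the product end of the path and C5-O9 measuring 1.42 Å.

How far have the bonds come at this point? Bond orders are Wiberg bond orders in the IAO basis and charges are IAO charges, at B3LYP-D3(BJ)/def2-SVP. The bond order of C8-C7 at the transition state, 0.41, and that of C5-O9, 0.38, are about the same. Along the chain of partner A, the transition state has a C6-C2 bond order of 1.46 at the transition state, a C8-C6 bond order of 1.35 and a C2-C5 bond order of 1.43. The carbonyl of partner B shows a C7-O9 bond order of 1.46. The two forming bonds have made 41% of their change in bond order on average. The structure carries a synchronicity of 0.95 at the transition state. On where the saddle point lies along the path, the blind forecast that the transition state would be central holds: this is a central transition state. The path runs in one stage.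

What does it cost to reach this geometry? What follows is enthalpy at ωB97M-V/def2-TZVP on geometries from B3LYP-D3(BJ)/def2-SVP in the gas phase, with each barrier counted from the separated molecules, wherever nothing else is named. Partner A needs 26.7 kcal/mol of electronic energy to distort partner A into its transition-state shape at B3LYP-D3(BJ)/def2-SVP in the gas phase. Partner B needs 13.7 kcal/mol of electronic energy to distort partner B into its transition-state shape at B3LYP-D3(BJ)/def2-SVP in the gas phase. Against these stands an electronic interaction energy of -24.0 kcal/mol between the two distorted partners at the transition state at B3LYP-D3(BJ)/def2-SVP in the gas phase.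

The frontier orbitals of the two molecules come next. Partner A brings the HOMO of partner A at -7.6 eV at B3LYP-D3(BJ)/def2-SVP and the LUMO of partner A at -2.9 eV at B3LYP-D3(BJ)/def2-SVP. Partner B brings the HOMO of partner B at -7.4 eV at B3LYP-D3(BJ)/def2-SVP and the LUMO of partner B at -1.1 eV at B3LYP-D3(BJ)/def2-SVP. The gap from the HOMO of partner A to the LUMO of partner B at B3LYP-D3(BJ)/def2-SVP, 6.5 eV, is larger than the gap from the HOMO of partner B to the LUMO of partner A at B3LYP-D3(BJ)/def2-SVP, 4.5 eV. At the saddle point, partner A has given up 0.14 e of charge at the transition state, and partner B has taken up 0.14 e of charge at the transition state.

For the step as a whole, the calculation arrives at a -23.6 kcal/mol reaction energy between the separate, relaxed molecules of the two sides, in enthalpy at ωB97M-V/def2-TZVP//B3LYP-D3(BJ)/def2-SVP in the gas phase.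

Now the height of the barrier. With the saddle point and the minima on both sides kept as optimised at B3LYP-D3(BJ)/def2-SVP, the barrier in enthalpy above the separated molecules in the gas phase comes to 17.8 kcal/mol at B3LYP-D3(BJ)/def2-SVP, 19.8 kcal/mol at M06-2X/6-31G(d), 24.0 kcal/mol at M06-2X/def2-TZVP, 16.1 kcal/mol at PBE0-D3(BJ)/def2-SVP and 24.5 kcal/mol at ωB97M-V/def2-TZVP. The blind forecast of 28.0 kcal/mol for the barrier in enthalpy above the separated molecules at ωB97M-V/def2-TZVP//B3LYP-D3(BJ)/def2-SVP in the gas phase lies 3.5 kcal/mol over the calculated value.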